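`Br[c:8]1o[cH:5][cH:3][cH:2]1.C1CC1[CH:7]=[O:9]`

Start with a ring of six reacting atoms: C8, C2, C3, C5, O9 and C7. Four of them belong to the furan `Br[c:8]1o[cH:5][cH:3][cH:2]1`, and the other two are the carbonyl carbon and oxygen of the aldehyde `C1CC1[CH:7]=[O:9]`. Look at the furan: C8 carries the bromine, C5 carries a hydrogen, and the ring oxygen joins the two. In the aldehyde, C7 carries the cyclopropyl group and O9 is its carbonyl oxygen.

What has to happen? C8 and C5 each take one new bond, one to C7 and one to O9. Meanwhile C8-C2 and C3-C5 drop to single bonds, C2-C3 rises to a double bond, and C7-O9 drops to a single bond.

Here is your fork. You can pair C7 with C8 and O9 with C5: C8-C7 and C5-O9 form, and the name is ortho, as in `Br[c:8]1o[cH:5][cH:3][cH:2]1.C1CC1[CH:7]=[O:9]>>Br[C@:8]12O[C@H:5]([CH:3]=[CH:2]1)[O:9][C@@H:7]2C1CC1`. Or you can pair C7 with C5 and O9 with C8: C5-C7 and C8-O9 form, and the name is meta, as in `Br[c:8]1o[cH:5][cH:3][cH:2]1.C1CC1[CH:7]=[O:9]>>Br[C@@:8]12O[C@@H:5]([CH:3]=[CH:2]1)[C@@H:7](C1CC1)[O:9]2`. Each pairing comes in two shapes, endo and exo, with one list of changing bonds for both shapes. That gives you four paths from one pair of molecules, and their products are `Br[C@]12C=C[C@H](O[C@@H]1C1CC1)O2` for endo ortho, `Br[C@]12C=C[C@H](O1)[C@@H](C1CC1)O2` for endo meta, `Br[C@]12C=C[C@H](O1)[C@H](C1CC1)O2` for exo meta and `Br[C@]12C=C[C@H](O[C@H]1C1CC1)O2` for exo ortho.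

You now have three questions. How far have the new bonds come at each transition state? How high is each barrier? And what sets the four transition states apart?

You need two conventions for the numbers. For the structures, by bond order is meant the Wiberg bond order in the IAO basis, by charge the IAO charge, at B3LYP-D3(BJ)/def2-SVP. For the energies, unless something else is named, an energy here is an electronic energy at ωB97M-V/def2-TZVP on geometries from B3LYP-D3(BJ)/def2-SVP in the gas phase, and a barrier is counted from the separated molecules.

Take the endo ortho path. The two forming bonds have made 51% of their change in bond order on average at the transition state of the endo ortho path. That structure carries a barrier on the endo ortho path of 26.7 kcal/mol in electronic energy above the separated molecules at ωB97M-V/def2-TZVP//B3LYP-D3(BJ)/def2-SVP in the gas phase.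

Now turn to the endo meta path. The two forming bonds have made 51% of their change in bond order on average at the transition state of the endo meta path. The calculation arrives here at a barrier on the endo meta path of 27.5 kcal/mol in electronic energy above the separated molecules at ωB97M-V/def2-TZVP//B3LYP-D3(BJ)/def2-SVP in the gas phase.

Next comes the exo meta path. The two forming bonds have made 51% of their change in bond order on average at the transition state of the exo meta path. You read off a barrier on the exo meta path of 27.7 kcal/mol in electronic energy above the separated molecules at ωB97M-V/def2-TZVP//B3LYP-D3(BJ)/def2-SVP in the gas phase.

That leaves the exo ortho path. The two forming bonds have made 51% of their change in bond order on average at the transition state of the exo ortho path. Its transition state has a barrier on the exo ortho path of 28.0 kcal/mol in electronic energy above the separated molecules at ωB97M-V/def2-TZVP//B3LYP-D3(BJ)/def2-SVP in the gas phase.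

So what about the two endo paths, side by side? The barrier in electronic energy above the separated molecules at ωB97M-V/def2-TZVP//B3LYP-D3(BJ)/def2-SVP in the gas phase of the endo meta path and that of the endo ortho path lie 0.8 kcal/mol apart, which counts as about the same. The endo ortho path and the endo meta path lie too close to name a winner. Across the four paths, the computed barriers span a range of 1.3 kcal/mol between the lowest and the highest value of the barrier in electronic energy above the separated molecules at ωB97M-V/def2-TZVP//B3LYP-D3(BJ)/def2-SVP in the gas phase in the series.

What does the change of shape do on the ortho side? Going from the endo ortho path to the exo ortho path raises the barrier in electronic energy above the separated molecules at ωB97M-V/def2-TZVP//B3LYP-D3(BJ)/def2-SVP in the gas phase by 1.3 kcal/mol, from 26.7 kcal/mol to 28.0 kcal/mol. And the two exo paths? The barrier in electronic energy above the separated molecules at ωB97M-V/def2-TZVP//B3LYP-D3(BJ)/def2-SVP in the gas phase on the exo meta path, 27.7 kcal/mol, and that on the exo ortho path, 28.0 kcal/mol, are about the same.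

Now for the transition states themselves. Where do they stand on the way from molecules to product? The transition state is central in all four paths. How evenly do the two new bonds grow? In rising order of the synchronicity at the transition state: the endo meta path, 0.76, and the exo meta path, 0.76, about the same; the endo ortho path, 0.86, and the exo ortho path, 0.86, about the same. Which new bond has come further on the meta side? At the transition state of the endo meta path, C8-O9 is less advanced than C5-C7, and at the transition state of the exo meta path, C8-O9 is less advanced than C5-C7.

Next, look at the two ring carbons that receive the new bonds. The endo ortho path shows C8 with a charge of 0.08 e at the transition state of the endo ortho path beside C5 with a charge of 0.19 e. The endo meta path shows C5 with a charge of 0.03 e at the transition state of the endo meta path beside C8 with a charge of 0.22 e.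

Finally, compare the products with the molecules you began with. For the endo ortho product, the calculation finds a reaction energy of 1.6 kcal/mol in electronic energy between the separate, relaxed molecules of the two sides at ωB97M-V/def2-TZVP//B3LYP-D3(BJ)/def2-SVP in the gas phase on the endo ortho path. The endo meta product comes with a reaction energy of 3.1 kcal/mol in electronic energy between the separate, relaxed molecules of the two sides at ωB97M-V/def2-TZVP//B3LYP-D3(BJ)/def2-SVP in the gas phase on the endo meta path. The exo meta product has a reaction energy of 2.2 kcal/mol in electronic energy between the separate, relaxed molecules of the two sides at ωB97M-V/def2-TZVP//B3LYP-D3(BJ)/def2-SVP in the gas phase on the exo meta path. The exo ortho product shows a reaction energy of 1.9 kcal/mol in electronic energy between the separate, relaxed molecules of the two sides at ωB97M-V/def2-TZVP//B3LYP-D3(BJ)/def2-SVP in the gas phase on the exo ortho path.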